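`CC(C)(c1cc(F)cc(F)c1)[C:2]#[CH:8].C[B:6](Cl)[Cl:4]`

The alkyne in this case is terminal: C8 carries one hydrogen, and C2 carries a quaternary carbon bearing two methyl groups and an aryl ring with two fluorine atoms. The partner has boron, B6, bonded to one methyl group and two chlorine atoms, one of them Cl4. The step as drawn is `CC(C)(c1cc(F)cc(F)c1)[C:2]#[CH:8].C[B:6](Cl)[Cl:4]>>CC(C)(c1cc(F)cc(F)c1)/[C:2](=[CH:8]/[Cl:4])[B:6](C)Cl`. Two bonds form, C2-B6 and C8-Cl4, and one breaks, B6-Cl4. Boron thus ends up on the carbon beside the quaternary centre, and chlorine on the carbon that keeps its hydrogen. Boron retains its methyl group and its second chlorine, and the carbon-carbon triple bond of the alkyne is drawn as a double bond in the product.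

As drawn, from left to right, this step is a haloboration of an alkyne, boron and the halogen adding to one side over four centres.

The saddle point and the minima on both sides were optimised at B3LYP-D3(BJ)/def2-SVP. The two further levels, B3LYP-D3(BJ)/def2-TZVP and ωB97X-D/def2-SVP, are single points on those geometries. This discussion concerns that one saddle point, and its questions are plain ones. What does a change of basis set do to the barrier? What does a change of functional on the same basis set do? How high is the barrier at each level, and what is the reaction energy at each?

Unless the sentence names something else, read every energy as electronic energy at B3LYP-D3(BJ)/def2-SVP in the gas phase and every barrier as measured from the separated molecules. Take the basis set first: in electronic energy in the gas phase, the change from B3LYP-D3(BJ)/def2-SVP to B3LYP-D3(BJ)/def2-TZVP//B3LYP-D3(BJ)/def2-SVP raises the barrier, counted from the separated molecules, by 4.2 kcal/mol. Now the functional, with the basis set kept: in electronic energy in the gas phase, the change from B3LYP-D3(BJ)/def2-SVP to ωB97X-D/def2-SVP//B3LYP-D3(BJ)/def2-SVP raises the barrier, counted from the separated molecules, by 1.9 kcal/mol.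

The barriers themselves come next. Level after level on the same structures (the saddle point and the minima on both sides, from B3LYP-D3(BJ)/def2-SVP), the barrier in electronic energy above the separated molecules in the gas phase reads 15.4 kcal/mol at B3LYP-D3(BJ)/def2-SVP, 19.6 kcal/mol at B3LYP-D3(BJ)/def2-TZVP and 17.3 kcal/mol at ωB97X-D/def2-SVP.

The two ends of the step remain. For the change from end to end, the calculation gives a -17.7 kcal/mol reaction energy in electronic energy between the separate, relaxed molecules of the two sides at B3LYP-D3(BJ)/def2-SVP in the gas phase. Next comes a -13.6 kcal/mol reaction energy in electronic energy between the separate, relaxed molecules of the two sides at B3LYP-D3(BJ)/def2-TZVP//B3LYP-D3(BJ)/def2-SVP in the gas phase. The remaining single point yields a -17.8 kcal/mol reaction energy in electronic energy between the separate, relaxed molecules of the two sides at ωB97X-D/def2-SVP//B3LYP-D3(BJ)/def2-SVP in the gas phase.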